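`CC(C)[C:1]#[N+:5][O-:2].C[C:9](C)=[CH2:4]>>CC(C)[C:1]1=[N:5][O:2][CH2:4][C:9]1(C)C`

`[CH:1]#[N+:5][O-:2].C[C:9](C)=[CH2:4]>>C[C:9]1(C)[CH:1]=[N:5][O:2][CH2:4]1`

As drawn, from left to right, either reaction is a 1,3-dipolar cycloaddition of a nitrile oxide to an alkene.

The one change between the two structures sits on C1: the isopropyl member has an isopropyl group there, and the hydrogen member has a hydrogen. Everything else in the two drawings is alike. Each nitrile oxide is a chain of three atoms: C1 is joined by a triple bond to N5, which carries a positive charge, and N5 is joined by a single bond to O2, which carries a negative charge. The partner in both reactions is the same alkene: C9 bears two methyl groups and is double-bonded to C4, a methylene end. Two bonds form, C1-C9 and O2-C4. No bond breaks outright as drawn. C9-C4 drops to a single bond, and C1-N5 drops to a double bond. C1 is one of the atoms that takes on a new bond, so the changed group stands directly on a reacting atom. Each product is a neutral ring of five atoms, running C1, N5, O2, C4, C9, with the formal charges gone. In that ring, C9 still bears its two methyl groups and C4 is a methylene bonded to O2.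

The energies in both media rest on the geometries optimised in the gas phase; both members' barriers are counted from the separated molecules; two barriers that lie 1.0 kcal/mol or less apart count as too close to call; the kind of energy and the level stay the same throughout: electronic energy, at B3LYP-D3(BJ)/def2-SVP.

In the gas phase the calculation gives 12.8 kcal/mol for the isopropyl member and 14.1 kcal/mol for the hydrogen member; the gap is 1.3 kcal/mol, and the lower barrier is the isopropyl member's.

In a conductor-like polarizable continuum model of acetonitrile, the isopropyl member has a barrier of 14.4 kcal/mol and the hydrogen member one of 15.5 kcal/mol: the isopropyl member has the lower barrier, by 1.1 kcal/mol.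

The change from the gas phase to the conductor-like model of acetonitrile moves the isopropyl member's barrier by +1.6 kcal/mol and the hydrogen member's by +1.4 kcal/mol; the gap, the hydrogen member's barrier less the isopropyl member's, goes from +1.3 kcal/mol to +1.1 kcal/mol: a move of 0.2 kcal/mol.

For the 781 pairs counted in this class, which 884 reactions make up, a single barrier moves by a median of 1.6 kcal/mol, the gap of a pair by a median of 0.3 kcal/mol, signs left aside; eight of ten gaps stay within 0.7 kcal/mol; of the 445 pairs whose gap is called in the gas phase, the order in the conductor-like model of acetonitrile is the same in 388, the reverse in 1 and too close to call in 56; this pair is among those counted.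

For a further pair of this class, what the gap is in the gas phase serves as the estimate in the conductor-like model of acetonitrile, and eight of ten stay within 0.7 kcal/mol of that; the barriers themselves move at least twice as far: 1.6 kcal/mol in the median against 0.3 kcal/mol; these numbers are on the change of medium alone, not on how true the continuum model is.

This pair's gap moves by 0.2 kcal/mol, within the allowance of 0.7 kcal/mol; the order of the two holds, with the isopropyl member the lower in the gas phase as in the conductor-like model of acetonitrile.

How often such an estimate holds was counted on some computed cases of the class; for further cases it may hold less often.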